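In `O=[c:4]1[o:7][c:8](-c2ccc(-c3ccco3)cc2)[n:1][s:3]1>>O=[C:4]=[O:7].c1coc(-c2ccc([C:8]#[N+:1][S-:3])cc2)c1`, the bonds that have to be broken are C8-O7 and S3-C4, and no bond between two unconnected atoms has to be made.

The step drawn here, read from left to right, is a loss of carbon dioxide from a 1,3,4-oxathiazol-2-one to a nitrile sulfide.

What is the molecule on the left? The reactant `O=[c:4]1[o:7][c:8](-c2ccc(-c3ccco3)cc2)[n:1][s:3]1` is built on a five-membered ring of two carbons, one oxygen, one nitrogen and one sulfur. C4 is bonded to O7 and S3 and carries an exocyclic oxygen by a double bond. C8 is bonded to O7 and, by a double bond, to N1, and N1 is bonded to S3.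

What sits at the reacting atoms? C8 carries a benzene ring. The ring carbon opposite that point bears a furan ring, attached through a carbon next to the furan oxygen. None of the five ring atoms bears a hydrogen.

What stands on the right? There are two molecules. The smaller one, `O=[C:4]=[O:7]`, is carbon dioxide, made of C4, O7 and the exocyclic oxygen. The other, `[S-:3][N+:1]#[C:8]c1ccc(-c2ccco2)cc1`, is the nitrile sulfide, and it holds C8, N1, S3 and both outer rings. Its chain runs from the benzene ring through C8 and N1 to S3, which is terminal, with a formal positive charge on N1 and a formal negative charge on S3.

Which bonds differ in their drawn order? C4-O7 rises to a double bond, and C4 then has two double bonds to oxygen. C8-N1, a double bond in the ring, is drawn as a triple bond on the product side.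

One set of geometries, optimised at B3LYP-D3(BJ)/def2-SVP, serves both levels; the comparison is of electronic energies in the gas phase; a reaction energy is the difference between the separate, relaxed molecules of the two sides. The reaction energy of this step is 9.5 kcal/mol at B3LYP/def2-SVP, 14.4 kcal/mol at B3LYP-D3(BJ)/def2-SVP: the reaction energy shifts by +4.9 kcal/mol. In this class, with 261 steps counted, the median shift is +4.8 kcal/mol, with eight of ten between +4.5 kcal/mol and +5.3 kcal/mol; among those counted, this step lies inside that span. For a further step of this class, add 4.8 kcal/mol to its reaction energy at B3LYP/def2-SVP to estimate the one at B3LYP-D3(BJ)/def2-SVP, allowing 0.5 kcal/mol (how far that span reaches from its median); the margin is on the shift between the two levels alone, not on how accurate either level is. This step by the rule: 9.5 kcal/mol plus 4.8 kcal/mol comes to 14.3 kcal/mol, against 14.4 kcal/mol at B3LYP-D3(BJ)/def2-SVP; the difference, 0.1 kcal/mol, is inside the margin.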